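Question: how does the allyl group of `[CH2:8]=[CH:6][CH2:5][O:4][C:9](=[CH2:3])c1ccc(C(C)=O)cc1` move from oxygen to carbon on the boat path, where does the transition state lie, and how high is the barrier?

Start from the structures as drawn. C9 carries three things: the benzene ring, whose opposite position bears an acetyl group, the terminal methylene C3 through a double bond, and the ether oxygen O4. O4 is bound to the methylene C5 of an allyl chain, which runs on through C6 to the terminal methylene C8. The allyl carbons bear only hydrogen. In the product `[CH2:5]=[CH:6][CH2:8][CH2:3][C:9](=[O:4])c1ccc(C(C)=O)cc1` the oxygen is a ketone oxygen on C9, and the chain hangs from C3. The labelled reaction is `CC(=O)c1ccc([C:9]([O:4][CH2:5][CH:6]=[CH2:8])=[CH2:3])cc1>>CC(=O)c1ccc([C:9](=[O:4])[CH2:3][CH2:8][CH:6]=[CH2:5])cc1`. One bond forms, C3-C8, and one bond breaks, O4-C5. C9-O4 rises to a double bond, C5-C6 rises to a double bond, C3-C9 drops to a single bond, and C6-C8 drops to a single bond. The reacting atoms C3, C9, O4, C5, C6 and C8 form a ring of six atoms at the transition state, in the boat shape.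

What would one expect from this alone? The forecaster pictured a cyclic shift of all six bonds at once, so no intermediate was expected and the path should run in a single stage. The forecaster reasoned that the ring with its acetyl group would stabilise the developing carbonyl group at C9, and that this should help the cleavage at O4-C5. On this reasoning O4-C5 was expected to change before C3-C8. The forecaster judged the step to be strongly exothermic, and it reasoned that the transition state should therefore come early. For the barrier, the forecaster thought that the boat would add something to a usual chair value, while the aryl group was expected to take a little away again.

Now follow the path. Two conventions come in here: the level is B3LYP-D3(BJ)/def2-SVP in the gas phase and the energies are given in electronic energy, unless something else is named; a barrier is counted from the minimum at the reactant end of the path. In addition, bond orders are Wiberg bond orders in the IAO basis and charges are IAO charges.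

The place to look is the top of the profile, with an eye on the two ends of the ring: at 41% of the stretch of the path in which the bonds change the electronic energy at B3LYP-D3(BJ)/def2-SVP in the gas phase is 27.7 kcal/mol above the minimum at the reactant end of the path, with C3-C8 at 2.39 Å (bond order 0.30), O4-C5 at 1.94 Å (0.42). The climb to this point is a 27.7 kcal/mol barrier in electronic energy above the minimum at the reactant end of the path at B3LYP-D3(BJ)/def2-SVP in the gas phase. On the same geometry the second level gives a 33.1 kcal/mol barrier in electronic energy above the minimum at the reactant end of the path at ωB97M-V/def2-TZVP//B3LYP-D3(BJ)/def2-SVP in the gas phase. Regarding the height, the blind forecast of 31.0 kcal/mol for the barrier in electronic energy above the minimum at the reactant end of the path at B3LYP-D3(BJ)/def2-SVP in the gas phase was 3.3 kcal/mol too high.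

Where does this top sit among the bond changes? The blind forecast that the transition state would be early does not hold: judged by how far the bond changes have come, the transition state is central.

Beyond the top, the thing to watch is again the pair of distances at the ring's two ends, now on the product side: at 74% of the stretch of the path in which the bonds change the electronic energy at B3LYP-D3(BJ)/def2-SVP in the gas phase is 15.0 kcal/mol above the minimum at the reactant end of the path, with C3-C8 at 1.99 Å (bond order 0.73), O4-C5 at 2.25 Å (0.10).

How many stages does the profile have? The blind forecast that the path would run in one stage holds: the path has a single stage.

That leaves the sequence of the two bonds: the forecast that O4-C5 would change before C3-C8 along the path has the numbers leaning in its favour: they put O4-C5 ahead, though not by enough on every measure for a firm call.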